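`CO[C:4](C)=[C:8]=O.FC(F)C[CH:9]=[O:3]>>CO[C@@:4]1(C)[C:8](=O)[O:3][C@@H:9]1CC(F)F`

`CO[C:4](C)=[C:8]=O.COC(=O)OC[CH:9]=[O:3]>>COC(=O)OC[C@@H:9]1[C@@:4](C)(OC)[C:8](=O)[O:3]1`

One class holds both reactions shown: taken from left to right as drawn, either one is a [2+2] cycloaddition of a ketene with a carbonyl compound to a beta-lactone.

The difluoromethyl member and the methoxycarbonyloxy member share one partner on the left-hand side: the ketene, in which C4 carries a methoxy group and a methyl group and stands double-bonded to C8, and C8 in turn carries a doubly bonded oxygen. The second molecule on the left-hand side of each is an aldehyde, whose carbonyl carbon C9 holds one hydrogen and a double bond to O3. The right-hand side of each is a single molecule, a beta-lactone with a four-membered ring of three carbons and one oxygen. This ring has two bonds that the left-hand side lacks: C4-C9 is a new bond, and C8-O3 is a new bond. C4-C8 drops to a single bond, and C9-O3 drops to a single bond. The group changed from one member to the other belongs to the aldehyde: the difluoromethyl member has a difluoromethyl group there, the methoxycarbonyloxy member a methoxycarbonyloxy group, attached through its singly bonded oxygen. In both members this group is bonded to a methylene carbon, and that methylene carbon is bonded to C9. The group thus stands on no atom whose bonds change, one carbon away from C9. The right-hand side keeps it in that place, with C9 now a ring atom.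

Which member has the lower, that is the more negative, reaction energy is said only for differences above 1.0 kcal/mol; the reaction energies compared are electronic ones, from the single level B3LYP-D3(BJ)/def2-SVP; for both members the reaction energy is taken between the separate, relaxed molecules of the two sides, right-hand side less left-hand side; the structures of reactants and products were optimised once, in the gas phase, and both media use them. The difluoromethyl member has a reaction energy of -43.4 kcal/mol in the gas phase, the methoxycarbonyloxy member one of -43.4 kcal/mol; the two are the same to the tenth: too close to call. In a conductor-like polarizable continuum model of acetonitrile, -42.9 kcal/mol is computed as the reaction energy of the difluoromethyl member, -41.7 kcal/mol as that of the methoxycarbonyloxy member, so that the difluoromethyl member lies 1.2 kcal/mol lower. The methoxycarbonyloxy member's reaction energy less the difluoromethyl member's equals the energy of an exchange on paper, in which the methoxycarbonyloxy member's reaction runs forwards and the difluoromethyl member's backwards. From the gas phase to the conductor-like model of acetonitrile, +0.5 kcal/mol is the shift of the difluoromethyl member's reaction energy and +1.7 kcal/mol that of the methoxycarbonyloxy member's; the difference reads 0.0 kcal/mol in the gas phase and +1.2 kcal/mol in the conductor-like model of acetonitrile and so changes by 1.2 kcal/mol. For 461 counted pairs from 357 reactions of the class, 0.3 kcal/mol is the median size of a difference's change, 0.5 kcal/mol that of a reaction energy's shift; in eight pairs out of ten the change is 0.8 kcal/mol or less; ranking is possible in the gas phase for 393 pairs: in the conductor-like model of acetonitrile the ranking comes out the same in 383, opposite in none, too close to call in 10; the pairs counted for the class include this pair. Looking ahead to the next pair of this class, no correction is applied: the difference in the gas phase is taken over in the conductor-like model of acetonitrile, and eight times out of ten that misses by 0.8 kcal/mol or less; the ranking is kept in 383 of 393 ranked pairs; a difference changes by 0.3 kcal/mol in the median, a reaction energy on its own shifts by 0.5 kcal/mol: more, though not twice as much; agreement between the two settings is counted; the accuracy of the continuum model is a separate matter. This pair's own difference changes by 1.2 kcal/mol between the two settings, outside the rule's 0.8 kcal/mol; the call is too close in the gas phase; in the conductor-like model of acetonitrile the lower reaction energy belongs to the difluoromethyl member.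

How often such an estimate holds was counted on some computed cases of the class; for further cases it may hold less often.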